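I start with what is drawn. The hydrogen member is `C/[CH:5]=[C:9](/N)[C:3](=[O:8])[OH:1]`, the amino member `C/[C:5](N)=[C:9](/N)[C:3](=[O:8])[OH:1]`. In both, C9 carries an amino group and is joined to C3, the carbon of the acid group. C5 carries a methyl group in both. I see one change, and it sits on C5: a hydrogen in one member, an amino group in the other. C5 is an atom that gains a bond.

I commit to the bond changes. O1 leaves C3, and C3-O1 breaks. O1 lands on C5, and C5-O1 forms. The reacting atoms O1, C3, C9 and C5 make a ring of four atoms at the transition state. The products are `C[C@H](O)C(N)=C=O` and `C[C@](N)(O)C(N)=C=O`.

Now the expectation from the structures alone. The forecaster pictured the migrating oxygen as a nucleophile toward C5. It reasoned that the amino group on C9 would push electron density onto C5 in the hydrogen member. An amino group on C5 itself was expected to give that carbon some positive character. The forecaster thought that this would make C5 a better acceptor for O1. It also expected the geminal nitrogen and oxygen at the new tetrahedral centre to help each other. The amino member should therefore have the lower barrier, by a clear margin that the forecaster thought would stop short of enormous.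

I need energies now. A word on conventions: unless something else is named, an energy here is an electronic energy at ωB97M-V/def2-TZVP on geometries from B3LYP-D3(BJ)/def2-SVP in the gas phase, and a barrier is counted from the minimum at the reactant end of the path. On the two barriers: the blind forecast that the amino member would have the lower barrier holds: the barrier in electronic energy above the minimum at the reactant end of the path at ωB97M-V/def2-TZVP//B3LYP-D3(BJ)/def2-SVP in the gas phase for the hydrogen member, 70.8 kcal/mol, is higher than that for the amino member, 55.4 kcal/mol. The calculation gives the difference directly: the barrier in electronic energy above the minimum at the reactant end of the path at ωB97M-V/def2-TZVP//B3LYP-D3(BJ)/def2-SVP in the gas phase of the amino member lies 15.4 kcal/mol below that of the hydrogen member. On the size of the gap: the blind forecast of 5.0 kcal/mol for the gap by which the amino member would lie below the other, both barriers taken in electronic energy above the minimum at the reactant end of the path at ωB97M-V/def2-TZVP//B3LYP-D3(BJ)/def2-SVP in the gas phase, came out 10.4 kcal/mol too small.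

Next I look at each transition state. The changed group stands on C5. I ask about C5-O1 and about how far the two bonds have come, and for that I note that bond orders are Wiberg bond orders in the IAO basis, at B3LYP-D3(BJ)/def2-SVP. The calculation finds that the two members are about the same in the C5-O1 distance and the mean share of their change in bond order that the two forming and breaking bonds have made, all at the transition state. As for position along the path, the transition state is central in both members. I turn to the other bond of O1, and there the calculation finds that C3-O1 at the transition state of the hydrogen member, 1.62 Å, is shorter than that bond at the transition state of the amino member, 1.70 Å. Where the step ends is my next question, and the calculation finds that the reaction energy in electronic energy between the minima at the two ends of the path at ωB97M-V/def2-TZVP//B3LYP-D3(BJ)/def2-SVP in the gas phase for the amino member, 35.3 kcal/mol, is higher than that for the hydrogen member, 31.8 kcal/mol.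

What does the C3-O1 distance at the transition state do alongside the barrier in this pair? In this pair the lower barrier in electronic energy above the minimum at the reactant end of the path at ωB97M-V/def2-TZVP//B3LYP-D3(BJ)/def2-SVP in the gas phase goes with the longer C3-O1 distance at the transition state.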